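A: As drawn in `CC(=O)[CH2:5][C@@H:3](C(F)(F)F)[O:7][C:8](C)=[O:4]>>CC(=O)/[CH:5]=[CH:3]\C(F)(F)F.C[C:8](=[O:7])[OH:4]`, C3 bears O7 of the ester group and a trifluoromethyl group, and C5 next to it bears H5 and an acetyl group.

B: So the group that varies sits on an atom that loses a bond?

A: Yes, on C3. The phenyl member, `CC(=O)[CH2:5][C@@H:3]([O:7][C:8](C)=[O:4])c1ccccc1`, has a phenyl group there and differs in that group alone. In both, C3-O7 breaks, H5-C5 breaks and H5-O4 forms, while C5-C3 and C8-O7 rise to double bonds and C8-O4 drops to a single bond. The reacting atoms form a ring of six atoms at the transition state.

B: What would one expect from the structures alone?

A: The forecaster reasoned that C3 would carry positive charge at the transition state. The forecaster expected the phenyl group to stabilise that charge by conjugation. The forecaster expected the trifluoromethyl group to destabilise any such charge. The forecaster concluded that the phenyl member would have the lower barrier. The forecaster guessed a size for the gap as well.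

B: Now the energies.

A: Here the level is ωB97M-V/def2-TZVP//B3LYP-D3(BJ)/def2-SVP in the gas phase, energies are told in electronic energy and a barrier is measured from the reactant at its lowest located minimum, save where something else is named. The blind forecast that the phenyl member would have the lower barrier holds: the barrier in electronic energy above the reactant at its lowest located minimum at ωB97M-V/def2-TZVP//B3LYP-D3(BJ)/def2-SVP in the gas phase for the phenyl member, 47.1 kcal/mol, is lower than that for the trifluoromethyl member, 49.5 kcal/mol. As for the size, the blind forecast of 6.0 kcal/mol for the gap by which the phenyl member would lie below the other, both barriers taken in electronic energy above the reactant at its lowest located minimum at ωB97M-V/def2-TZVP//B3LYP-D3(BJ)/def2-SVP in the gas phase, came out 3.6 kcal/mol too large. Between the two members, the barrier in electronic energy above the reactant at its lowest located minimum at ωB97M-V/def2-TZVP//B3LYP-D3(BJ)/def2-SVP in the gas phase of the trifluoromethyl member lies 2.4 kcal/mol above that of the phenyl member.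

B: Now the transition states, beginning on the carbon that bears the group. How long is C3-O7?

A: C3-O7 at the transition state of the trifluoromethyl member, 1.72 Å, is shorter than that bond at the transition state of the phenyl member, 2.01 Å. By bond order is meant the Wiberg bond order in the IAO basis, at B3LYP-D3(BJ)/def2-SVP. On that measure, the share of its change in bond order that C3-O7 has made at the transition state of the trifluoromethyl member, 41%, is smaller than that at the transition state of the phenyl member, 60%.

B: And H5-C5, on the neighbouring carbon?

A: H5-C5 at the transition state of the phenyl member, 1.32 Å, is shorter than that bond at the transition state of the trifluoromethyl member, 1.64 Å, and the share of its change in bond order that H5-C5 has made at the transition state of the trifluoromethyl member, 77%, is larger than that at the transition state of the phenyl member, 53%.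

B: What about H5-O4, the one bond that forms?

A: H5-O4 at the transition state of the phenyl member, 1.30 Å, is longer than that bond at the transition state of the trifluoromethyl member, 1.07 Å, and the share of its change in bond order that H5-O4 has made at the transition state of the phenyl member, 46%, is smaller than that at the transition state of the trifluoromethyl member, 72%.

B: How do the bonds stand against one another within the trifluoromethyl member?

A: At the transition state of the trifluoromethyl member, H5-C5 is further along than C3-O7, and at the transition state of the trifluoromethyl member, C3-O7 is less advanced than H5-O4. H5-C5 and H5-O4 are about equally far along at the transition state of the trifluoromethyl member.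

B: Where does each saddle point stand along its path?

A: The transition state of the trifluoromethyl member is late, and the transition state of the phenyl member is central.

B: Where does the step end?

A: The reaction energy in electronic energy between the separate, relaxed molecules of the two sides at ωB97M-V/def2-TZVP//B3LYP-D3(BJ)/def2-SVP in the gas phase for the phenyl member, 19.0 kcal/mol, is lower than that for the trifluoromethyl member, 23.4 kcal/mol.

B: And the barriers from the geometry method alone?

A: The barrier in electronic energy above the reactant at its lowest located minimum at B3LYP-D3(BJ)/def2-SVP in the gas phase for the phenyl member, 40.2 kcal/mol, is lower than that for the trifluoromethyl member, 45.5 kcal/mol.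

B: Which distance at the transition state goes along with the barrier in this pair?

A: In this pair the lower barrier in electronic energy above the reactant at its lowest located minimum at ωB97M-V/def2-TZVP//B3LYP-D3(BJ)/def2-SVP in the gas phase goes with the longer C3-O7 distance at the transition state.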